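Look at this step with nothing but the structures in front of you: `C1CC([S@:7]([CH2:3][CH:9]=[CH2:8])=[O:2])C1>>C1CC([S:7][O:2][CH2:8][CH:9]=[CH2:3])C1`. The forecaster thought that the allyl group would walk from sulfur to oxygen in a single concerted move. The step drawn here, read from left to right, is a [2,3]-sigmatropic rearrangement of an allylic sulfoxide or selenoxide (the Mislow-Evans type).

Now read the labels with me. On the left, S7 carries O2, the cyclobutane ring and the allyl chain, and C3 is the chain atom bound to sulfur. C9 and C8 share the double bond. On the right, O2 stands between S7 and C8, and the double bond lies between C9 and C3. So C8-O2 forms and C3-S7 breaks. C9-C3 rises to a double bond, C8-C9 drops to a single bond, and S7-O2 drops to a single bond.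

What would somebody make of this with no computer at hand? The forecaster pictured a cyclic transition state closed by the five atoms S7, O2, C8, C9 and C3. The forecaster reasoned that no charges would have to separate.

How high would the climb be? The cost should lie in stretching the sulfur-carbon bond and twisting the allyl group into position. Stabilization from the cyclic array of electrons should pay part of that cost back. The forecaster judged the cyclobutyl group a spectator that would change little. The forecaster assumed that the unsubstituted allyl group would put no bias on the partial bonds. The forecaster guessed one figure for the barrier from this balance.

And where would the saddle point stand along the path? The forecaster reasoned that the sulfoxide would be the more stable side, so the step would run uphill. That should push the transition state somewhat toward the product side. The forecaster judged the two bond changes to be well coupled all the same, and it concluded that the transition state would be central. For the lengths, the forecaster expected a stretched sulfur-carbon bond and a forming carbon-oxygen bond somewhat shorter than it.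

Now put those expectations aside and open the calculation. Barriers are counted from the reactant at its lowest located minimum; unless something else is named they are given in electronic energy with zero-point energy, in the gas phase, at B3LYP-D3(BJ)/def2-TZVP//B3LYP-D3(BJ)/def2-SVP. How do the two sides compare? The calculation arrives at a reaction energy in electronic energy with zero-point energy between the separate, relaxed molecules of the two sides at B3LYP-D3(BJ)/def2-TZVP//B3LYP-D3(BJ)/def2-SVP in the gas phase that comes to 4.7 kcal/mol. And how high is the climb? You are looking at a barrier of 20.9 kcal/mol in electronic energy with zero-point energy above the reactant at its lowest located minimum at B3LYP-D3(BJ)/def2-TZVP//B3LYP-D3(BJ)/def2-SVP in the gas phase. The blind forecast of 23.0 kcal/mol for the barrier in electronic energy with zero-point energy above the reactant at its lowest located minimum at B3LYP-D3(BJ)/def2-TZVP//B3LYP-D3(BJ)/def2-SVP in the gas phase lies 2.1 kcal/mol over the calculated value.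

Next, the geometry, one bond at a time. The new bond ends up with a C8-O2 distance of 1.43 Å at the product end of the path, and the saddle point has a C8-O2 distance of 2.05 Å at the transition state. The forecast of 2.05 Å for C8-O2 is exactly the calculated value and counts as a hit. Now turn to the bond that breaks. There you begin with a C3-S7 distance of 1.89 Å at the reactant end of the path and arrive at a C3-S7 distance of 2.52 Å at the transition state. The forecast of 2.28 Å for C3-S7 is 0.24 Å shorter than the calculated value.

What does the motion across the saddle look like? The optimised structure has a single imaginary frequency of 278i cm-1. The path runs in one stage. C8-O2 makes up 72% of the stretching of the two forming and breaking bonds in the imaginary mode, and C3-S7 makes up 28% of the stretching of the two forming and breaking bonds in the imaginary mode.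

Before you read the electrons, fix the terms. The charges are IAO charges and the bond orders are of Wiberg's kind, in the IAO basis, at B3LYP-D3(BJ)/def2-SVP. Sulfur carries 1.00 e on S7 at the reactant end of the path and 0.62 e on S7 at the transition state. Oxygen carries -0.86 e on O2 at the reactant end of the path and -0.68 e on O2 at the transition state.

How far has each bond come? The saddle point has C8-O2 with a bond order of 0.38 and C3-S7 with a bond order of 0.33. The links of the reacting chain show C9-C3 with a bond order of 1.50, C8-C9 with a bond order of 1.45 and S7-O2 with a bond order of 1.15. C8-O2 has made 39% of its change in bond order, and C3-S7 has made 59% of its change in bond order. C3-S7 is further along than C8-O2 at the transition state. On average the two forming and breaking bonds stand at 49% of their change in bond order at the transition state. As to the position of the saddle point along the path, the blind forecast that the transition state would be central holds: the saddle point is central.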